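`C[Si-:2](C)[S@H+:4]Cc1ccc(Br)cc1`

Start at the two reacting atoms as drawn. Si2 carries two methyl groups and a formal negative charge, and it has no hydrogen on it. S4 carries a formal positive charge, the hydrogen H4 and a benzyl group with a bromine on its ring, and S4 is bonded to Si2. The step as drawn is `C[Si-:2](C)[S@H+:4]Cc1ccc(Br)cc1>>C[SiH:2](C)[S:4]Cc1ccc(Br)cc1`. As drawn, from left to right, this step is a shift of a hydrogen from sulfur to silicon in the Lewis adduct of a silylene with a single thiol molecule, the second half of the insertion into the S-H bond, computed in the gas phase. On the right both formal charges are gone: the Si2-H4 bond forms and the S4-H4 bond breaks.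

Anyone planning around this step wants one figure for its barrier, but which figure? How high is the saddle point in plain electronic energy? Where does it land once vibrations are counted in? How far does the answer move with the method, on the same structures?

To begin with the terms of the count, unless something else is named, barriers are counted from the reactant at its lowest located minimum and given in electronic energy, in the gas phase, at ωB97M-V/def2-TZVP//B3LYP-D3(BJ)/def2-SVP. The hydrogen shift faces a 14.4 kcal/mol barrier at ωB97M-V/def2-TZVP//B3LYP-D3(BJ)/def2-SVP in the gas phase, in electronic energy, above the reactant at its lowest located minimum. Next comes the zero-point correction, and the same saddle point stands at a 12.2 kcal/mol barrier at ωB97M-V/def2-TZVP//B3LYP-D3(BJ)/def2-SVP in the gas phase, in electronic energy with zero-point energy, above the reactant at its lowest located minimum. Enthalpy is the next kind along, and the step shows a 12.2 kcal/mol barrier at ωB97M-V/def2-TZVP//B3LYP-D3(BJ)/def2-SVP in the gas phase, in enthalpy, above the reactant at its lowest located minimum. Free energy comes out as a 10.8 kcal/mol barrier at ωB97M-V/def2-TZVP//B3LYP-D3(BJ)/def2-SVP in the gas phase, in free energy (harmonic, 1 atm), above the reactant at its lowest located minimum. With the low modes handled after Grimme, the figure is an 11.6 kcal/mol barrier at ωB97M-V/def2-TZVP//B3LYP-D3(BJ)/def2-SVP in the gas phase, in free energy (low modes after Grimme, 1 atm), above the reactant at its lowest located minimum.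

The standard state of a free energy for a dissolved substance is the fixed reference concentration at which that substance is taken to stand. Put on that reference, the harmonic free energy comes to a 10.8 kcal/mol barrier at ωB97M-V/def2-TZVP//B3LYP-D3(BJ)/def2-SVP in the gas phase, in free energy (harmonic, 1 M), above the reactant at its lowest located minimum. The low-mode version on that reference is an 11.6 kcal/mol barrier at ωB97M-V/def2-TZVP//B3LYP-D3(BJ)/def2-SVP in the gas phase, in free energy (low modes after Grimme, 1 M), above the reactant at its lowest located minimum.

Now hold the structures still and swap the method. One set of structures, the saddle point and the minima on both sides as optimised at B3LYP-D3(BJ)/def2-SVP, gives a barrier in electronic energy above the reactant at its lowest located minimum in the gas phase of 11.7 kcal/mol at B3LYP-D3(BJ)/def2-SVP, 11.9 kcal/mol at B3LYP-D3(BJ)/def2-TZVP, 14.8 kcal/mol at M06-2X/6-31G(d) and 14.4 kcal/mol at ωB97M-V/def2-TZVP. Those figures can be read one at a time against the method that produced the structures. Set against B3LYP-D3(BJ)/def2-SVP, B3LYP-D3(BJ)/def2-TZVP//B3LYP-D3(BJ)/def2-SVP moves the barrier, counted from the reactant at its lowest located minimum, by 0.2 kcal/mol: the two values count as about the same; both barriers are in electronic energy in the gas phase. Set against B3LYP-D3(BJ)/def2-SVP, M06-2X/6-31G(d)//B3LYP-D3(BJ)/def2-SVP raises the barrier, counted from the reactant at its lowest located minimum, by 3.1 kcal/mol; both barriers are in electronic energy in the gas phase.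

Where does the step lead? The hydrogen shift has a reaction energy of -52.6 kcal/mol at B3LYP-D3(BJ)/def2-SVP in the gas phase, in electronic energy, between the minima at the two ends of the path. The same step has a reaction energy of -55.3 kcal/mol at ωB97M-V/def2-TZVP//B3LYP-D3(BJ)/def2-SVP in the gas phase, in electronic energy, between the minima at the two ends of the path.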